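The question is what barrier and what reaction energy each level of theory gives for the step `CCC[C:10]1=[CH:2][CH2:3][CH2:11][CH:8]=[C:4]1C.Cl[C:12]#[CH:6]>>CCC[c:10]1[cH:2][cH:3][cH:11][cH:8][c:4]1C.Cl[CH:12]=[CH2:6]`, and how far each level's barrier lies from that of the level on which the geometries were found.

Two bonds have to be made, H3-C6 and H11-C12, and two have to be broken, H3-C3 and C11-H11. H3 leaves C3 and ends on C6, the carbon of `[CH:6]#[C:12]Cl` that bears a hydrogen. H11 leaves C11 and ends on C12, the carbon that bears the chlorine. C3 and C11 are neighbours in the six-membered ring of `CCC[C:10]1=[CH:2][CH2:3][CH2:11][CH:8]=[C:4]1C`, so both hydrogens come from one edge of the ring and go to the two carbons of one triple bond. C6-C12 is drawn triple on the left and double on the right. The ring carries the propyl group on C10 and the methyl group on C4, and its drawn double bonds are C10-C2 and C8-C4. On the right it is the benzene ring of `CCCc1ccccc1C`.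

As drawn, from left to right, this step is a transfer of two hydrogens from a cyclohexadiene to an alkyne, drawn as one step.

The saddle point and the minima on both sides were optimised at B3LYP-D3(BJ)/def2-SVP, and every other level is a single point on those geometries. How high is the barrier at the level of the geometry? What do the single points give, one functional after another and one basis set after another? And how far does each stand from the geometry's own level?

The level is B3LYP-D3(BJ)/def2-SVP in the gas phase, the energies are given in electronic energy and a barrier is counted from the separated molecules, unless something else is named. For the saddle point of this hydrogen transfer, the calculation gives a 21.8 kcal/mol barrier at B3LYP-D3(BJ)/def2-SVP in the gas phase, in electronic energy, above the separated molecules. With the basis set exchanged, the same geometries yield a 23.0 kcal/mol barrier at B3LYP-D3(BJ)/6-31G(d)//B3LYP-D3(BJ)/def2-SVP in the gas phase, in electronic energy, above the separated molecules. A change of functional brings a 30.8 kcal/mol barrier at M06-2X/6-31G(d)//B3LYP-D3(BJ)/def2-SVP in the gas phase, in electronic energy, above the separated molecules. Its partner with the other basis set yields a 31.6 kcal/mol barrier at M06-2X/6-311+G(d,p)//B3LYP-D3(BJ)/def2-SVP in the gas phase, in electronic energy, above the separated molecules. The third functional comes with a 29.8 kcal/mol barrier at ωB97X-D/6-311+G(d,p)//B3LYP-D3(BJ)/def2-SVP in the gas phase, in electronic energy, above the separated molecules. Its remaining basis set gives a 30.9 kcal/mol barrier at ωB97X-D/def2-TZVP//B3LYP-D3(BJ)/def2-SVP in the gas phase, in electronic energy, above the separated molecules.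

Now the reaction energies, in the same order of levels. The geometry's own level has a reaction energy of -60.6 kcal/mol at B3LYP-D3(BJ)/def2-SVP in the gas phase, in electronic energy, between the separate, relaxed molecules of the two sides, and its partner has a reaction energy of -62.7 kcal/mol at B3LYP-D3(BJ)/6-31G(d)//B3LYP-D3(BJ)/def2-SVP in the gas phase, in electronic energy, between the separate, relaxed molecules of the two sides. The next pair of levels has a reaction energy of -58.2 kcal/mol at M06-2X/6-31G(d)//B3LYP-D3(BJ)/def2-SVP in the gas phase, in electronic energy, between the separate, relaxed molecules of the two sides and a reaction energy of -56.8 kcal/mol at M06-2X/6-311+G(d,p)//B3LYP-D3(BJ)/def2-SVP in the gas phase, in electronic energy, between the separate, relaxed molecules of the two sides. The last pair has a reaction energy of -58.6 kcal/mol at ωB97X-D/6-311+G(d,p)//B3LYP-D3(BJ)/def2-SVP in the gas phase, in electronic energy, between the separate, relaxed molecules of the two sides and a reaction energy of -57.7 kcal/mol at ωB97X-D/def2-TZVP//B3LYP-D3(BJ)/def2-SVP in the gas phase, in electronic energy, between the separate, relaxed molecules of the two sides.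

That leaves the shifts of the barrier, each single point taken in turn. Set against B3LYP-D3(BJ)/def2-SVP, B3LYP-D3(BJ)/6-31G(d)//B3LYP-D3(BJ)/def2-SVP raises the barrier, counted from the separated molecules, by 1.2 kcal/mol; both barriers are in electronic energy in the gas phase. Set against B3LYP-D3(BJ)/def2-SVP, M06-2X/6-31G(d)//B3LYP-D3(BJ)/def2-SVP raises the barrier, counted from the separated molecules, by 9.0 kcal/mol; both barriers are in electronic energy in the gas phase. Set against B3LYP-D3(BJ)/def2-SVP, M06-2X/6-311+G(d,p)//B3LYP-D3(BJ)/def2-SVP raises the barrier, counted from the separated molecules, by 9.8 kcal/mol; both barriers are in electronic energy in the gas phase. Set against B3LYP-D3(BJ)/def2-SVP, ωB97X-D/6-311+G(d,p)//B3LYP-D3(BJ)/def2-SVP raises the barrier, counted from the separated molecules, by 8.0 kcal/mol; both barriers are in electronic energy in the gas phase. Set against B3LYP-D3(BJ)/def2-SVP, ωB97X-D/def2-TZVP//B3LYP-D3(BJ)/def2-SVP raises the barrier, counted from the separated molecules, by 9.1 kcal/mol; both barriers are in electronic energy in the gas phase.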